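`Fc1cccc(-c2cccc[c:2]2[N+:4]#[C-:3])c1`

Bonds to make and break: C2-C3 forms and C2-N4 breaks, in `Fc1cccc(-c2cccc[c:2]2[N+:4]#[C-:3])c1>>Fc1cccc(-c2cccc[c:2]2[C:3]#[N:4])c1`. C3 and N4 stay bonded to each other on both sides of the arrow, so this unit only changes which of its two ends holds C2. On the left N4 carries the formal plus charge and C3 the formal minus charge; on the right both are neutral. The fluorinated ring is bonded to the ring carbon next to C2, and none of its bonds are on the list of changes.

The step drawn here, read from left to right, is a rearrangement of an isocyanide to a nitrile.

Open points for these notes: how high is the saddle point between the two ends? Which number do I mean when I write "the barrier"? How far apart do the kinds of energy put it, and from which point does the count start? Where does the step end up?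

Convention for everything below: the level is ωB97M-V/def2-TZVP//B3LYP-D3(BJ)/def2-SVP in the gas phase and the energies are given in electronic energy, unless something else is named; a barrier is counted from the reactant at its lowest located minimum.

The plain starting figure from the calculation is a barrier of 37.2 kcal/mol in electronic energy above the reactant at its lowest located minimum at ωB97M-V/def2-TZVP//B3LYP-D3(BJ)/def2-SVP in the gas phase. Now up the ladder of energy kinds, same saddle point throughout. The next rung is a barrier of 35.6 kcal/mol in electronic energy with zero-point energy above the reactant at its lowest located minimum at ωB97M-V/def2-TZVP//B3LYP-D3(BJ)/def2-SVP in the gas phase. Then comes a barrier of 35.5 kcal/mol in enthalpy above the reactant at its lowest located minimum at ωB97M-V/def2-TZVP//B3LYP-D3(BJ)/def2-SVP in the gas phase.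

For this step the computed value on the following rung is a barrier of 35.9 kcal/mol in free energy (harmonic, 1 atm) above the reactant at its lowest located minimum at ωB97M-V/def2-TZVP//B3LYP-D3(BJ)/def2-SVP in the gas phase.

Note to self: the free energy of activation is the free-energy difference between the saddle point and the starting minimum, and it is the quantity that goes into a rate expression.

Switching the standard state gives a barrier of 35.9 kcal/mol in free energy (harmonic, 1 M) above the reactant at its lowest located minimum at ωB97M-V/def2-TZVP//B3LYP-D3(BJ)/def2-SVP in the gas phase. With the low modes treated separately, the entry is a barrier of 35.8 kcal/mol in free energy (low modes after Grimme, 1 atm) above the reactant at its lowest located minimum at ωB97M-V/def2-TZVP//B3LYP-D3(BJ)/def2-SVP in the gas phase. The same treatment with the other standard state gives a barrier of 35.8 kcal/mol in free energy (low modes after Grimme, 1 M) above the reactant at its lowest located minimum at ωB97M-V/def2-TZVP//B3LYP-D3(BJ)/def2-SVP in the gas phase.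

Now the starting point of the count. There is one molecule here and no partners, and the path has a minimum of its own at its reactant end. Taken from there, the climb comes out as a barrier of 37.2 kcal/mol in electronic energy above the minimum at the reactant end of the path at ωB97M-V/def2-TZVP//B3LYP-D3(BJ)/def2-SVP in the gas phase.

Last, where the step leads. The path ends at `N#Cc1ccccc1-c1cccc(F)c1`, with a -20.0 kcal/mol reaction energy in electronic energy between the minima at the two ends of the path at ωB97M-V/def2-TZVP//B3LYP-D3(BJ)/def2-SVP in the gas phase. Beside it stands a -19.4 kcal/mol reaction energy in electronic energy between the minima at the two ends of the path at B3LYP-D3(BJ)/def2-SVP in the gas phase.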